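This case opens with what a forecaster had in hand before any calculation was looked at: the two structures, the bonds that change, the level, the medium and the question asked, and no number at all. The step as drawn is `CC[N+:7](=[CH2:2])[O-:5].CCC[C:9](C)=[CH2:6]>>CCC[C@@:9]1(C)[O:5][N:7](CC)[CH2:2][CH2:6]1`.

The step drawn here, read from left to right, is a 1,3-dipolar cycloaddition of a nitrone to an alkene.

Partner A is `[CH2:2]=[N+:7]([O-:5])CC`, which bears C2, O5 and N7, and partner B is `[CH2:6]=[C:9](C)CCC`, which bears C6 and C9. Partner A carries a formal positive charge on N7 and a formal negative charge on O5, with an ethyl group on N7 and a methylene end at C2. Partner B ends in a methylene carbon, C6, double-bonded to C9, and C9 bears a methyl group and a propyl group. Two bonds form, C2-C6 and O5-C9. C2-N7 drops to a single bond, and C6-C9 drops to a single bond. The product ring has five atoms, in the sequence O5, N7, C2, C6, C9. The oxygen ends up on the carbon with the two alkyl groups, and the two methylene carbons become neighbours. The drawing leaves open how high the barrier stands, how long the two new bonds are at the transition state, and where along the path that point lies.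

The forecaster reasoned that neither partner carried an activating group. It expected an ordinary orbital match, and it expected the need to form a bond at a tertiary carbon to add to the barrier. The forecaster thought that a tertiary carbon with two alkyl groups would keep the two forming bonds from advancing evenly. The bond from C2 to the open terminus C6 should be the shorter of the two, and the bond from O5 to C9 should be longer. The forecaster judged the process strongly exothermic, since two sigma bonds would replace two pi bonds. It concluded that the transition state should lie early, with both new bonds still long against their final lengths.

The calculation takes up these questions in turn. The path runs in one stage, and the saddle point on it has a single imaginary frequency of 395i cm-1. The optimised structure has C2-C6 measuring 2.18 Å at the transition state. The forecast of 2.18 Å for C2-C6 came out exactly right, which counts as a hit. For the carbon-oxygen bond, the same structure has O5-C9 measuring 2.19 Å. The forecast of 2.38 Å for O5-C9 came out 0.19 Å too long. For comparison, the closed ring has C2-C6 measuring 1.54 Å at the product end of the path and O5-C9 measuring 1.46 Å. C2-C6 makes up 69% of the stretching of the two forming bonds in the imaginary mode, and O5-C9 makes up 31% of the stretching of the two forming bonds in the imaginary mode.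

How far have the bonds come at the saddle point? By bond order is meant the Wiberg bond order in the IAO basis, by charge the IAO charge, at B3LYP-D3(BJ)/def2-SVP. The optimised geometry shows a C2-C6 bond order of 0.39 at the transition state and an O5-C9 bond order of 0.29. Among the bonds already present in the partners, it shows a C2-N7 bond order of 1.38, a C6-C9 bond order of 1.51 and an N7-O5 bond order of 1.21. C2-C6 stands at 40% of its change in bond order, and O5-C9 stands at 32% of its change in bond order. On average the two forming bonds stand at 36% of their change in bond order. Turning to the position along the path, the blind forecast that the transition state would be early holds: the saddle point is early.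

Energies come next, beginning with what it costs to reach this geometry. Unless the sentence names something else, read every energy as enthalpy at ωB97M-V/def2-TZVP on geometries from B3LYP-D3(BJ)/def2-SVP in the gas phase and every barrier as measured from the complex of the two partners. Here the electronic distortion energy of partner B at B3LYP-D3(BJ)/def2-SVP in the gas phase, 8.8 kcal/mol, is smaller than that of partner A, 15.3 kcal/mol. Against these two costs stands an electronic interaction energy of -15.8 kcal/mol between the two distorted partners at the transition state at B3LYP-D3(BJ)/def2-SVP in the gas phase. The frontier orbitals of the first molecule place the HOMO of partner A at -6.0 eV at B3LYP-D3(BJ)/def2-SVP and the LUMO of partner A at -0.6 eV at B3LYP-D3(BJ)/def2-SVP. The second molecule has the HOMO of partner B at -6.7 eV at B3LYP-D3(BJ)/def2-SVP and the LUMO of partner B at 0.5 eV at B3LYP-D3(BJ)/def2-SVP. Across the pair, the gap from the HOMO of partner B to the LUMO of partner A at B3LYP-D3(BJ)/def2-SVP, 6.1 eV, is smaller than the gap from the HOMO of partner A to the LUMO of partner B at B3LYP-D3(BJ)/def2-SVP, 6.5 eV. The step as a whole comes with a reaction energy that comes to -28.6 kcal/mol in enthalpy between the minima at the two ends of the path at ωB97M-V/def2-TZVP//B3LYP-D3(BJ)/def2-SVP in the gas phase.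

The last question is the barrier itself. On the geometries optimised at B3LYP-D3(BJ)/def2-SVP, the saddle point's and those of the minima on both sides, the barrier in enthalpy above the complex of the two partners in the gas phase comes to 13.8 kcal/mol at B3LYP-D3(BJ)/def2-SVP, 16.4 kcal/mol at B3LYP-D3(BJ)/def2-TZVP, 18.0 kcal/mol at ωB97X-D/6-311+G(d,p), 19.2 kcal/mol at ωB97X-D/def2-TZVP and 17.4 kcal/mol at ωB97M-V/def2-TZVP. The blind forecast of 16.5 kcal/mol for the barrier in enthalpy above the complex of the two partners at ωB97M-V/def2-TZVP//B3LYP-D3(BJ)/def2-SVP in the gas phase came out 0.9 kcal/mol too low, which counts as a hit.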